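For `[BH3-:6][NH3+:4].COCC[CH:1]=[O:3]>>[BH2:6][NH2:4].COCC[CH2:1][OH:3]`, how far apart do the barriers of the two calculations lie, and what should I allow for on a next step of this class?

H4-O3 and H6-C1 have to be made, and H4-N4 and B6-H6 have to be broken. As drawn, from left to right, this step is a transfer of two hydrogens from an amine borane to a carbonyl group.

Take the two molecules one at a time. The amine borane is built around B6 and N4, joined by a single bond, and it holds no carbon at all. B6 carries three hydrogens, H6 among them, and a formal negative charge. N4 carries three hydrogens, H4 among them, and a formal positive charge.

The carbonyl partner is an aldehyde. Its carbonyl carbon C1 bears one hydrogen, is doubly bonded to O3, and is joined to a chain of two methylene groups that ends in a methoxy group. O3 bears nothing beyond C1, and neither C1 nor O3 carries a formal charge as drawn.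

Now read the changes pair by pair. H6 leaves B6 and ends on C1, so B6-H6 breaks and H6-C1 is a new bond. H4 leaves N4 and ends on O3, so H4-N4 breaks and H4-O3 forms. C1-O3 drops to a single bond. B6 and N4 stay bonded to each other, drawn with a single line on both sides of the arrow.

On the right, C1 bears two hydrogens and O3 bears the former H4 as a hydroxyl group, which makes the aldehyde an alcohol with the same methoxy end. B6 and N4 each bear two hydrogens and no formal charge.

On geometries from B3LYP-D3(BJ)/def2-SVP throughout: electronic energies in the gas phase, with barriers from the complex of the two partners. A complex of the two molecules lies 12.8 kcal/mol below them at B3LYP-D3(BJ)/def2-SVP, and the saddle point 1.1 kcal/mol below them: counted from the separated molecules the barrier would be negative, so the barriers here count from the complex. Keep basis-set superposition in mind: with a double-zeta basis, partners that sit close use each other's basis functions, so the complex and the saddle point both come out a few kcal/mol too low relative to the separated molecules. The barrier of this step: 11.7 kcal/mol at B3LYP-D3(BJ)/def2-SVP; 14.6 kcal/mol at ωB97M-V/def2-TZVP; the move, +2.9 kcal/mol. Eight of ten of the 155 steps of its class computed alike show a move between +2.4 kcal/mol and +4.3 kcal/mol, with a median of +3.4 kcal/mol: this step lies inside that span. For a next step of this class computed alike: add the class's median to the barrier at B3LYP-D3(BJ)/def2-SVP and allow for 1.0 kcal/mol: in eight of ten or more of these steps the sum lay that near the barrier at ωB97M-V/def2-TZVP. For this step the sum is 15.1 kcal/mol and the barrier at ωB97M-V/def2-TZVP 14.6 kcal/mol: 0.5 kcal/mol apart, within the allowance; with nothing added the two barriers lie 2.9 kcal/mol apart; this step is one of the 155 steps counted.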